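Put yourself where the forecaster sat. It could see the two drawn structures, the list of bonds that change, and the method to be used. It could see no energy, no distance, no bond order. What do the drawings say? The reactant `C[c:4]1[cH:1][c:5](=O)[c:3]1=O` is a ring of four carbon atoms, with a methyl group on C4, a hydrogen on C1, and an oxygen on each of C3 and C5. The product `C[C:4]([CH:1]=[C:5]=O)=[C:3]=O` is an open chain with a ketene unit at either end. Only one link of the ring is cut: C3-C5 breaks. Nothing migrates, and no new bond forms.

How did the reasoning go from there? The forecaster pictured a ring opening in which the two carbonyl groups would turn outward as the bond between them stretches. The forecaster reasoned that a four-membered ring gives something back on opening, and that a bond flanked by two carbonyl carbons should be weakened. That should pull the barrier down compared with a plain cyclobutene. Against this, the forecaster judged the open bisketene to gain only limited support from its methyl group, so that it would lie somewhat above the ring. From this balance the forecaster guessed its barrier. For the geometry, it reasoned that the ring should be roughly midway in its opening at the saddle point, and it guessed the length of the stretched bond accordingly. On the position of the transition state the forecaster concluded that it would be central.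

Now follow the calculation, beginning with geometry. The optimised ring starts with a C3-C5 distance of 1.58 Å at the reactant end of the path. Where is this bond at the top of the path? The saddle point, in which the reacting atoms form a ring of four, has a C3-C5 distance of 2.10 Å at the transition state. On this length, the forecast of 2.10 Å for C3-C5 was exactly right, which counts as a hit.

Next you need an energy, and a convention for it: energies are given in electronic energy at ωB97M-V/def2-TZVP//B3LYP-D3(BJ)/def2-SVP in the gas phase, unless something else is named, and a barrier is counted from the minimum at the reactant end of the path. How high is the climb? The calculation gives a barrier in electronic energy above the minimum at the reactant end of the path at ωB97M-V/def2-TZVP//B3LYP-D3(BJ)/def2-SVP in the gas phase that comes to 35.3 kcal/mol. The blind forecast of 33.0 kcal/mol for the barrier in electronic energy above the minimum at the reactant end of the path at ωB97M-V/def2-TZVP//B3LYP-D3(BJ)/def2-SVP in the gas phase was 2.3 kcal/mol too low. The open chain is reached with a reaction energy in electronic energy between the minima at the two ends of the path at ωB97M-V/def2-TZVP//B3LYP-D3(BJ)/def2-SVP in the gas phase that comes to 7.6 kcal/mol.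

What remains is the look of the saddle point. One word on definitions: the bond orders are of Wiberg's kind, in the IAO basis and the charges are IAO charges, at B3LYP-D3(BJ)/def2-SVP. Along the path the bonds change in one stage. The breaking link appears as C3-C5 with a bond order of 0.33 at the transition state, and C3-C5 has covered 63% of the way to its product bond order. Around the rest of the ring you find C3-C4 with a bond order of 1.33, C4-C1 with a bond order of 1.27 and C5-C1 with a bond order of 1.37. As for where this places the top of the path, the blind forecast that the transition state would be central does not hold: the saddle point is late.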